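`C[N:1]=[N+:3]=[N-:9].c1coc(C[C:4]#[CH:6])n1`

I start with what the drawing puts on each labelled atom. N1 carries a methyl group. N3 is the middle atom of the azide and bears the formal plus charge. N9 is the outer end and bears the formal minus charge. On the other molecule, C6 is the alkyne end and carries a hydrogen. C4 is the inner alkyne carbon and carries a methylene group. That methylene links C4 to an oxazole ring. Here is the step as drawn: `C[N:1]=[N+:3]=[N-:9].c1coc(C[C:4]#[CH:6])n1>>C[n:1]1[n:3][n:9][cH:6][c:4]1Cc1ncco1`. As drawn, from left to right, this step is a 1,3-dipolar cycloaddition of an azide to an alkyne.

Two bonds form, N1-C4 and N9-C6. That closes a triazole ring of five atoms. The product keeps the methyl group on N1 and the methylene group on C4. C6 keeps its hydrogen. I fix that reading and move on to what a forecast made from these structures alone said.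

The forecaster reasoned that the methyl group would matter only modestly. The forecaster reasoned that the saturated methylene kept the oxazole ring out of conjugation with the triple bond. That substituent should act much like a simple alkyl group. The forecaster judged that neither partner was strongly activated. The forecaster thought that both linear partners had to bend, so it expected a sluggish reaction. The forecaster reasoned that two pi bonds would become two sigma bonds in the new ring, so it expected a strong release of energy.

Now I need the height of the climb. Unless something else is named, barriers are counted from the separated molecules and given in electronic energy, in the gas phase, at ωB97M-V/def2-TZVP//B3LYP-D3(BJ)/def2-SVP. For this saddle point the calculation gives a barrier of 17.6 kcal/mol above the separated molecules, in electronic energy at ωB97M-V/def2-TZVP//B3LYP-D3(BJ)/def2-SVP in the gas phase. The blind forecast of 26.0 kcal/mol for the barrier in electronic energy above the separated molecules at ωB97M-V/def2-TZVP//B3LYP-D3(BJ)/def2-SVP in the gas phase lies 8.4 kcal/mol over the calculated value.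

I keep the geometries and change the method. Keeping the structures of the saddle point and of the minima on both sides as B3LYP-D3(BJ)/def2-SVP gave them, the barrier in electronic energy above the separated molecules in the gas phase is 10.9 kcal/mol at B3LYP-D3(BJ)/def2-SVP, 20.3 kcal/mol at M06-2X/def2-TZVP, 14.8 kcal/mol at ωB97X-D/def2-SVP, 19.7 kcal/mol at ωB97X-D/def2-TZVP and 17.6 kcal/mol at ωB97M-V/def2-TZVP. I take the shifts one at a time. In electronic energy in the gas phase, the change from B3LYP-D3(BJ)/def2-SVP to ωB97X-D/def2-SVP//B3LYP-D3(BJ)/def2-SVP raises the barrier, counted from the separated molecules, by 3.9 kcal/mol. Next, in electronic energy in the gas phase, the change from B3LYP-D3(BJ)/def2-SVP to ωB97X-D/def2-TZVP//B3LYP-D3(BJ)/def2-SVP raises the barrier, counted from the separated molecules, by 8.8 kcal/mol. Then, in electronic energy in the gas phase, the change from B3LYP-D3(BJ)/def2-SVP to M06-2X/def2-TZVP//B3LYP-D3(BJ)/def2-SVP raises the barrier, counted from the separated molecules, by 9.4 kcal/mol.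

Now I go down the far side to the triazole. The path ends with a reaction energy of -71.8 kcal/mol between the minima at the two ends of the path, in electronic energy at ωB97M-V/def2-TZVP//B3LYP-D3(BJ)/def2-SVP in the gas phase. The geometry's own method gives a reaction energy of -70.6 kcal/mol between the minima at the two ends of the path, in electronic energy at B3LYP-D3(BJ)/def2-SVP in the gas phase. I also note a reaction energy of -77.3 kcal/mol between the separate, relaxed molecules of the two sides, in electronic energy at ωB97M-V/def2-TZVP//B3LYP-D3(BJ)/def2-SVP in the gas phase. The blind forecast of -60.0 kcal/mol for the reaction energy in electronic energy between the separate, relaxed molecules of the two sides at ωB97M-V/def2-TZVP//B3LYP-D3(BJ)/def2-SVP in the gas phase lies 17.3 kcal/mol over the calculated value.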